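Student: Which bonds change in this molecule, and how high is the barrier of the step?

Tutor: Look at what is drawn, `C[C:3]#[N+:6][CH-:7]/[C:9](C1CC1)=[N:4]/C>>C[c:3]1[n:6][cH:7][c:9](C2CC2)[n:4]1C`, and start with the groups at the reacting atoms: C3 carries a methyl group, N4 carries a methyl group, C9 carries a cyclopropyl group, and C7 carries one hydrogen. The step drawn here, read from left to right, is a ring closure of a C-imidoyl nitrile ylide to an imidazole.

Now read the reactant, `C[C:3]#[N+:6][CH-:7]/[C:9](=[N:4]/C)C1CC1`, along its chain. C3 is joined to N6 by a triple bond, and N6 bears a formal positive charge. N6 is bonded to C7, which bears a formal negative charge. C7 is joined to C9 by a single bond, and C9 is joined to N4 by a double bond. The two formal charges cancel, and the molecule as a whole is neutral. C3 and N4 are the two ends of this chain.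

Four bonds change. C3-N4 forms and joins those two ends, so a ring closes. C3-N6 goes from a triple bond to a double bond. C9-N4 drops to a single bond. C7-C9 rises to a double bond. Both sides of the drawn reaction have the same atoms, so nothing leaves and nothing is added.

The product, `C[c:3]1[n:6][cH:7][c:9](C2CC2)[n:4]1C`, has a five-membered ring and carries no formal charges. C3 now bears its methyl group and bonds to both N4 and N6, and N4 now bears its methyl group and bonds to both C3 and C9.

Electronic energies in the gas phase, barriers from the reactant at its lowest located minimum; both levels on geometries from B3LYP-D3(BJ)/def2-SVP. Between M06-2X/def2-TZVP and ωB97M-V/def2-TZVP this step's barrier moves by -1.5 kcal/mol: from 2.4 kcal/mol to 0.9 kcal/mol. Among the 42 steps of its class computed alike the median move is -1.4 kcal/mol; between -1.8 kcal/mol and +0.9 kcal/mol lie eight of ten: this step lies inside that span. Add the class's median to a barrier at M06-2X/def2-TZVP: in eight of ten or more of these steps the sum lay within 2.3 kcal/mol of the barrier at ωB97M-V/def2-TZVP; on a next step of the class allow for as much. For this step the sum is 1.0 kcal/mol and the barrier at ωB97M-V/def2-TZVP 0.9 kcal/mol: 0.1 kcal/mol apart, within the allowance; without the median added the miss is 1.5 kcal/mol; this step is one of the 42 steps counted.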